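How high is the barrier for this step, and which of its numbers should I quote?

Let us start with what sits where in the drawing: `COC(=O)[C:4]1=[C:9](c2ccccc2)[CH2:6][N:8]=[N:1][CH2:2]1>>COC(=O)[C:4]([C:9](c1ccccc1)=[CH2:6])=[CH2:2].[N:8]#[N:1]`. The ring has six atoms. The ester group sits on C4 and the phenyl group on C9, and those two carbons share the ring double bond. C2 is a methylene next to C4 and is bonded to N1, while C6 is a methylene next to C9 and is bonded to N8. N1 and N8 are joined by a double bond. Going across the arrow, C6-N8 breaks and C2-N1 breaks. C6-C9 rises to a double bond, C4-C2 rises to a double bond, and C9-C4 drops to a single bond.

The step drawn here, read from left to right, is a retro-Diels-Alder loss of dinitrogen from a 3,6-dihydropyridazine to a diene.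

From the structures one would expect a strongly downhill reaction. The forecaster reasoned that the nitrogen-nitrogen double bond would become a triple bond. It reasoned that two new carbon-carbon double bonds would appear for the one consumed. The forecaster thought that conjugation of the ester carbonyl and the phenyl ring with the new double bonds would add to that. A twist in the diene should limit that benefit. For the barrier, the forecaster reasoned that the leaving fragment would already be a stable nitrogen-nitrogen unit. It reasoned that no charge separation would be needed. The ester and phenyl groups should then matter little. The forecaster pictured both carbon-nitrogen bonds stretching synchronously.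

One saddle point has several correct numbers, so we take them one at a time. Turning to the calculation, what follows is electronic energy at ωB97M-V/def2-TZVP on geometries from B3LYP-D3(BJ)/def2-SVP in the gas phase wherever nothing else is named, with each barrier counted from the reactant at its lowest located minimum. The step has to cross a barrier in electronic energy above the reactant at its lowest located minimum at ωB97M-V/def2-TZVP//B3LYP-D3(BJ)/def2-SVP in the gas phase that comes to 13.0 kcal/mol. The blind forecast of 32.0 kcal/mol for the barrier in electronic energy above the reactant at its lowest located minimum at ωB97M-V/def2-TZVP//B3LYP-D3(BJ)/def2-SVP in the gas phase was 19.0 kcal/mol too high.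

Now we walk through the kinds of energy. The first correction brings a barrier in electronic energy with zero-point energy above the reactant at its lowest located minimum at ωB97M-V/def2-TZVP//B3LYP-D3(BJ)/def2-SVP in the gas phase that comes to 11.0 kcal/mol. The next entry is a barrier in enthalpy above the reactant at its lowest located minimum at ωB97M-V/def2-TZVP//B3LYP-D3(BJ)/def2-SVP in the gas phase that comes to 11.2 kcal/mol. Then comes a barrier in free energy (harmonic, 1 atm) above the reactant at its lowest located minimum at ωB97M-V/def2-TZVP//B3LYP-D3(BJ)/def2-SVP in the gas phase that comes to 11.3 kcal/mol. A different treatment gives a barrier in free energy (low modes after Grimme, 1 atm) above the reactant at its lowest located minimum at ωB97M-V/def2-TZVP//B3LYP-D3(BJ)/def2-SVP in the gas phase that comes to 11.1 kcal/mol.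

For dissolved species, the standard state of a free energy is the fixed concentration to which each species is referred. Switching the standard state leads to a barrier in free energy (harmonic, 1 M) above the reactant at its lowest located minimum at ωB97M-V/def2-TZVP//B3LYP-D3(BJ)/def2-SVP in the gas phase that comes to 11.3 kcal/mol and to a barrier in free energy (low modes after Grimme, 1 M) above the reactant at its lowest located minimum at ωB97M-V/def2-TZVP//B3LYP-D3(BJ)/def2-SVP in the gas phase that comes to 11.1 kcal/mol.

There remains the starting point of the count. Starting from the path itself yields a barrier in electronic energy above the minimum at the reactant end of the path at ωB97M-V/def2-TZVP//B3LYP-D3(BJ)/def2-SVP in the gas phase that comes to 12.9 kcal/mol.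

Finally, where does the step lead? It ends at the diene `C=C(C(=C)c1ccccc1)C(=O)OC` and dinitrogen. The step shows a reaction energy in electronic energy between the separate, relaxed molecules of the two sides at ωB97M-V/def2-TZVP//B3LYP-D3(BJ)/def2-SVP in the gas phase that comes to -35.4 kcal/mol. On the balance of the two sides, the blind forecast of -45.0 kcal/mol for the reaction energy in electronic energy between the separate, relaxed molecules of the two sides at ωB97M-V/def2-TZVP//B3LYP-D3(BJ)/def2-SVP in the gas phase was 9.6 kcal/mol too low. The path shows a reaction energy in electronic energy between the minima at the two ends of the path at ωB97M-V/def2-TZVP//B3LYP-D3(BJ)/def2-SVP in the gas phase that comes to -37.2 kcal/mol. It also shows a reaction energy in electronic energy between the minima at the two ends of the path at B3LYP-D3(BJ)/def2-SVP in the gas phase that comes to -31.6 kcal/mol.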